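`C[C:7](=[CH2:9])[C:8](F)=[CH2:1].C[CH:2]=[O:3]`

The question is what replacing the methyl group on C2 of the aldehyde with a methoxymethyl group does to the barrier and the transition state of this cycloaddition. The diene `[CH2:9]=[C:7](C)[C:8](=[CH2:1])F` carries a fluorine on C8 and a methyl group on C7, and its two ends are C1 and C9. The partner is `C[CH:2]=[O:3]` in the methyl member and `COC[CH:2]=[O:3]` in the methoxymethyl member. C1-C2 and C9-O3 are the two new bonds, and they close a ring of six atoms. The varied group therefore stands directly on a reacting atom, the carbonyl carbon C2. In the methoxymethyl group, one carbon separates the ether oxygen from C2.

From the structures, the forecaster reasoned that the ether oxygen would pull on the carbonyl through the intervening carbon, and that the aldehyde would then accept electrons from the diene with less cost. It also expected a weak stabilising contact between that oxygen and the hydrogens at the diene terminus. The added size of the group should carry a penalty of its own. The forecaster concluded that the methoxymethyl member would have the lower barrier; it expected the intervening carbon and the added size to trim the gap.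

Barriers are counted from the separated molecules; unless something else is named they are given in electronic energy, in the gas phase, at ωB97M-V/def2-TZVP//B3LYP-D3(BJ)/def2-SVP. The blind forecast that the methoxymethyl member would have the lower barrier holds: the barrier in electronic energy above the separated molecules at ωB97M-V/def2-TZVP//B3LYP-D3(BJ)/def2-SVP in the gas phase for the methoxymethyl member, 21.7 kcal/mol, is lower than that for the methyl member, 26.0 kcal/mol. As for the size of the effect, the blind forecast of 1.5 kcal/mol for the gap by which the methoxymethyl member would lie below the other, both barriers taken in electronic energy above the separated molecules at ωB97M-V/def2-TZVP//B3LYP-D3(BJ)/def2-SVP in the gas phase, came out 2.8 kcal/mol too small. Read from one member to the other, the barrier in electronic energy above the separated molecules at ωB97M-V/def2-TZVP//B3LYP-D3(BJ)/def2-SVP in the gas phase of the methoxymethyl member lies 4.3 kcal/mol below that of the methyl member.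

What remains is the transition state of each member. The varied group stands on C2. The bond to ask about next is therefore C1-C2. By bond order is meant the Wiberg bond order in the IAO basis, by charge the IAO charge, at B3LYP-D3(BJ)/def2-SVP. The optimised structures have 2.01 Å for C1-C2 and 2.05 Å for C9-O3 at the transition state of the methyl member, beside 1.99 Å for C1-C2 and 2.09 Å for C9-O3 at the transition state of the methoxymethyl member. Across the reacting atoms, the two members are about the same in the C1-C2 distance, the charge on C1, the charge on C9, the charge on C2 and the charge on O3, all at the transition state. The other new bond is C9-O3, and here C9-O3 at the transition state of the methyl member, 2.05 Å, is shorter than that bond at the transition state of the methoxymethyl member, 2.09 Å. Comparing the two new bonds within one structure, C1-C2 is further along than C9-O3 at the transition state of the methoxymethyl member. On the position along the path, the transition state is central in both members.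

The step ends in the ring `CC1=C(F)C[C@H](C)OC1` or `COC[C@H]1CC(F)=C(C)CO1`. For these end points, the reaction energy in electronic energy between the separate, relaxed molecules of the two sides at ωB97M-V/def2-TZVP//B3LYP-D3(BJ)/def2-SVP in the gas phase for the methyl member, -27.7 kcal/mol, is higher than that for the methoxymethyl member, -29.7 kcal/mol. Finally, the barrier in electronic energy above the separated molecules at B3LYP-D3(BJ)/def2-SVP in the gas phase for the methoxymethyl member, 16.0 kcal/mol, is lower than that for the methyl member, 20.3 kcal/mol.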